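The azide `N#CC[N:8]=[N+:6]=[N-:2]` carries a cyanomethyl group on N8, the nitrogen at one end of its three-nitrogen chain; the other end, N2, bears no substituent and is drawn with the formal negative charge, while the central N6 is drawn with the formal positive charge. The alkyne `COC[C:7]#[CH:3]` carries a methoxymethyl group on C7, and its other triple-bonded carbon, C3, bears a hydrogen atom. On the product side stands one molecule, `COC[c:7]1[n:8](CC#N)[n:6][n:2][cH:3]1`, a five-membered ring of three nitrogen atoms and two carbon atoms, drawn with no formal charges.

As drawn, from left to right, this step is a 1,3-dipolar cycloaddition of an azide to an alkyne.

Two bonds are new on the product side. N8-C7 forms between the substituted end of the azide and the substituted carbon of the alkyne, and N2-C3 forms between the two unsubstituted ends. The cyanomethyl group and the methoxymethyl group thereby stand on neighbouring ring atoms, N8 and C7. No pair of atoms joined in the reactants comes apart in the product; what is gone is drawn multiplicity. C7-C3, drawn triple in the alkyne, stands as a ring bond in the product. N8-N6 and N6-N2, both drawn double in the azide, stand as ring bonds in the product.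

The geometries, the harmonic frequencies and the energies all come from one level, B3LYP-D3(BJ)/def2-SVP in the gas phase; throughout this class two molecules become one; both reaction energies are taken between the separate, relaxed molecules of the two sides, the reactant side's energy being taken off the product side's; free energies are for ideal gases at 298.15 K, each species at 1 atm. For this step the calculation gives a reaction energy of -79.0 kcal/mol in electronic energy and of -59.6 kcal/mol in free energy: its correction is +19.4 kcal/mol. Two molecules end as one, so free motion has turned into vibration: the entropy term alone comes to +15.6 kcal/mol; the rest of the correction, +3.8 kcal/mol, is zero-point energy and thermal enthalpy. Over 22,021 computed steps of every class in which two molecules become one (up to 28 non-hydrogen atoms), the correction has a median of +18.1 kcal/mol, and four in five lie between +16.1 kcal/mol and +19.7 kcal/mol; for a similar step of a class not counted here: add 18.1 kcal/mol to its electronic reaction energy; margin 2.0 kcal/mol. The margin is too narrow for some kinds of joining, though, whose correction is only about 15 kcal/mol. Set apart as this class, 427 counted steps show a median correction of +18.3 kcal/mol, with +16.9 kcal/mol to +19.8 kcal/mol for four in five; the step told here stands inside that range. On a further step of the class the estimate of the reaction energy in free energy is its electronic reaction energy plus 18.3 kcal/mol, give or take 1.5 kcal/mol, that range's farthest reach from its median; what the margin covers is the correction's spread, not the error of a reaction energy. On this step the coarser rule gives -60.9 kcal/mol against -59.6 kcal/mol computed: 1.3 kcal/mol apart, inside the coarser rule's margin of 2.0 kcal/mol. The class's rule, worked likewise: -79.0 kcal/mol plus 18.3 kcal/mol gives -60.7 kcal/mol, 1.1 kcal/mol from the computed -59.6 kcal/mol, inside the class's margin of 1.5 kcal/mol; of the two the class's rule lands nearer.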